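`COC(=O)[N-:1][N+:3](C)=[CH2:7].COC[C:4]#[CH:5]>>COC[C:4]1=[CH:5][CH2:7][N:3](C)[N:1]1C(=O)OC`

`COC(=O)[N-:1][N+:3](C)=[CH2:7].c1cncc([C:4]#[CH:5])c1>>COC(=O)[N:1]1[N:3](C)[CH2:7][CH:5]=[C:4]1c1cccnc1`

The pair shown is made of two reactions of a single class: each time, from left to right as drawn, a 1,3-dipolar cycloaddition of an azomethine imine to an alkyne.

The methoxymethyl member and the 3-pyridyl member differ in one group, the one on C4: a methoxymethyl group in the first, a 3-pyridyl group in the second. The left-hand side of each holds two molecules. One is the azomethine imine common to both members, in which N3 bears a methyl group and a formal positive charge and is double-bonded to the methylene end C7, while N1 bears a formal negative charge and a methoxycarbonyl group. The other is a terminal alkyne, with a triple bond between C4 and C5. The right-hand side of each is one molecule, built around a five-membered ring with two adjacent nitrogen atoms and no formal charges. In both members, C7-C5 forms and N1-C4 forms, closing the ring N1, N3, C7, C5, C4. C7-N3 drops to a single bond. C5-C4, triple on the left-hand side, is a double bond on the right-hand side. The changed group stands directly on an atom whose bonds change, on both sides of the reaction: on the alkyne carbon C4 on the left, and on the ring carbon C4 on the right, where C4 is bonded to N1 and C5. The methoxymethyl group is attached through its methylene carbon, the 3-pyridyl group through a ring carbon.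

For both members the reaction energy is taken between the separate, relaxed molecules of the two sides, right-hand side less left-hand side; the structures of reactants and products were optimised once, in the gas phase, and both media use them; the reaction energies compared are electronic ones, from the single level B3LYP-D3(BJ)/def2-SVP; a difference of 1.0 kcal/mol or less is too close to call; above that, the lower reaction energy is the more negative or less positive one.

Taken in the gas phase, the reaction energy is -70.1 kcal/mol in the methoxymethyl member's case and -66.6 kcal/mol in the 3-pyridyl member's; the methoxymethyl member's reaction energy is the lower of the two, by 3.5 kcal/mol.

The reaction energies in a conductor-like polarizable continuum model of toluene are -66.3 kcal/mol (the methoxymethyl member) and -63.7 kcal/mol (the 3-pyridyl member); the difference comes to 2.6 kcal/mol, and the lower value belongs to the methoxymethyl member.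

On paper, the 3-pyridyl member's reaction forwards and the methoxymethyl member's backwards add up to an exchange, whose energy is the 3-pyridyl member's reaction energy less the methoxymethyl member's.

The step from the gas phase to the conductor-like model of toluene changes the reaction energy of the methoxymethyl member by +3.8 kcal/mol and that of the 3-pyridyl member by +2.9 kcal/mol; the difference between the two changes by 0.9 kcal/mol, from +3.5 kcal/mol to +2.6 kcal/mol.

For 263 counted pairs from 257 reactions of the class, a pair's difference changes by a median of 0.3 kcal/mol, against 3.1 kcal/mol for a reaction energy alone, both as sizes; in eight pairs out of ten the change is 0.7 kcal/mol or less; for the 197 pairs that can be ranked in the gas phase, the ranking in the conductor-like model of toluene is the same in 191, reversed in none and too close to call in 6; the pairs counted for the class include this pair.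

For one more pair from the class, estimate the difference in the conductor-like model of toluene by the one in the gas phase; eight times out of ten the two lie within 0.7 kcal/mol; in 191 of the 197 ranked pairs the lower member stays the same; one reaction energy alone shifts by 3.1 kcal/mol in the median, at least double the 0.3 kcal/mol of a difference; the counts compare one setting with the other and give no verdict on the continuum model.

Carried over unchanged, this pair's difference would be off by 0.9 kcal/mol, outside the 0.7 kcal/mol allowed; the methoxymethyl member stays the lower member, in the gas phase and in the conductor-like model of toluene.

How often such an estimate holds was counted on some computed cases of the class; for further cases it may hold less often.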